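`C[C:6]1(C)[CH:8]=[CH:2][CH:4]=[C:5](c2ccc(F)cc2)[S:1]1>>C[C:6](C)=[CH:8]/[CH:2]=[CH:4]\[C:5](c1ccc(F)cc1)=[S:1]`

`C[Si](C)(C)[C:5]1=[CH:4][CH:2]=[CH:8][C:6](C)(C)[S:1]1>>C[Si](C)(C)[C:5](/[CH:4]=[CH:2]\[CH:8]=[C:6](C)C)=[S:1]`

Taken from left to right as drawn, each of the two reactions is a six-electron ring opening of a 2H-thiopyran, in which the bond from sulfur to the saturated ring carbon breaks, to an open-chain thiocarbonyl compound with a cis middle double bond.

Same in the 4-fluorophenyl member and the trimethylsilyl member: the chain of reacting atoms and the two methyl groups on C6. Each left-hand side is a six-membered ring. Going round it: S1, C5, C4, C2, C8, C6, and back to S1, with double bonds at C4-C5 and C8-C2. C6 is the saturated ring carbon. Each right-hand side is open: the chain runs from C6 through C8, C2 and C4 to C5, and S1 hangs on C5 as the thiocarbonyl sulfur.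

Bond changes, the same for both members: S1-C6 breaks. S1-C5 rises to a double bond, C6-C8 rises to a double bond, and C2-C4 rises to a double bond. C8-C2 drops to a single bond, and C4-C5 drops to a single bond.

The one group that differs sits on C5: a 4-fluorophenyl ring in the 4-fluorophenyl member, a trimethylsilyl group, bonded through silicon, in the trimethylsilyl member. That puts it directly on an atom whose bonds change, on each side. On the left-hand side C5 is a ring carbon, and S1 stands between it and C6. On the right-hand side C5 is the thiocarbonyl carbon, and C6 stands at the other end of the chain, four bonds from C5.

Gas phase and electronic energy are common to the four reaction energies; both reaction energies are defined alike: the difference between the reactant and the product, each at its lowest located minimum, with the left-hand side subtracted; the structures of reactants and products were optimised once, at B3LYP-D3(BJ)/def2-SVP, and both levels use them; two reaction energies within 1.0 kcal/mol of each other are too close to call; otherwise the more negative one is named as the lower.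

At B3LYP/def2-SVP, 9.3 kcal/mol is computed as the reaction energy of the 4-fluorophenyl member, 15.6 kcal/mol as that of the trimethylsilyl member: the 4-fluorophenyl member is lower in reaction energy by 6.3 kcal/mol.

The reaction energies at B3LYP-D3(BJ)/def2-SVP are 13.3 kcal/mol (the 4-fluorophenyl member) and 17.8 kcal/mol (the trimethylsilyl member), so that the 4-fluorophenyl member lies 4.5 kcal/mol lower.

Run the trimethylsilyl member's reaction forwards and the 4-fluorophenyl member's backwards, on paper: the energy of that exchange is the trimethylsilyl member's reaction energy less the 4-fluorophenyl member's.

The step from B3LYP/def2-SVP to B3LYP-D3(BJ)/def2-SVP changes the reaction energy of the 4-fluorophenyl member by +4.0 kcal/mol and that of the trimethylsilyl member by +2.2 kcal/mol; that takes the difference from +6.3 kcal/mol to +4.5 kcal/mol: a change of 1.8 kcal/mol.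

For this class the count runs over 263 pairs, which draw on 242 reactions: signs aside, the median is 3.0 kcal/mol for a reaction energy's shift and 0.3 kcal/mol for a difference's change, and 1.5 kcal/mol bounds the change in eight pairs out of ten; ranking is possible at B3LYP/def2-SVP for 220 pairs: at B3LYP-D3(BJ)/def2-SVP the ranking comes out the same in 215, opposite in none, too close to call in 5; this pair is one of the pairs counted for the class.

For a pair of the class that was not counted, the difference at B3LYP/def2-SVP is kept as the estimate at B3LYP-D3(BJ)/def2-SVP, with 1.5 kcal/mol either way covering eight cases out of ten; the ranking is kept in 215 of 220 ranked pairs; one reaction energy alone shifts by 3.0 kcal/mol in the median, at least double the 0.3 kcal/mol of a difference; agreement between the two settings is counted; the accuracy of either level is a separate matter.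

Carried over unchanged, this pair's difference would be off by 1.8 kcal/mol, outside the 1.5 kcal/mol allowed; and the 4-fluorophenyl member keeps the lower reaction energy from B3LYP/def2-SVP to B3LYP-D3(BJ)/def2-SVP.

How often such an estimate holds was counted on some computed cases of the class; for further cases it may hold less often.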